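Student: What happens in `N[NH:7][CH2:8][C:4](=[O:2])[CH3:1]>>[O+:2]#[C-:4].N[N:7]=[CH2:8].[CH4:1]`, and how close can one get to its saddle point from the drawings alone?

On seeing the structures, the forecaster thought of a fragmentation in which everything would go in a single event. Let me lay out the drawing before I follow that thought. The reactant `[CH3:1][C:4](=[O:2])[CH2:8][NH:7]N` is a ketone. Its carbonyl carbon C4 carries the oxygen O2, the methyl carbon C1 and the methylene carbon C8. C8 is joined to the nitrogen N7, which bears the hydrogen H7 and an amino group. The products are carbon monoxide `[C-:4]#[O+:2]`, the hydrazone `[CH2:8]=[N:7]N` and methane `[CH4:1]`. To get there, C1-C4 breaks and C8-C4 breaks, which sets C4 free with its oxygen. N7-H7 breaks and C1-H7 forms, which turns the methyl group into methane. The atoms H7, N7, C8, C4 and C1 make up a five-membered ring at the saddle point, and O2 stands outside it.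

Now the reasoning from the drawings. The forecaster argued that a ring of this size would make the passage of the hydrogen awkward. It reasoned that the two carbon-carbon bonds and the bond from nitrogen to hydrogen would have to be given up in one event, and that nothing would be at hand to stabilise charge. It thought that C4 would have to rehybridise drastically on its way to carbon monoxide. From this the forecaster concluded that the barrier should be very large. On the look of the saddle point, the forecaster reasoned that strong bonds would be given up before the new ones pay back, so it should resemble the products. Both bonds from C4 to carbon were expected to be stretched strongly. The forecaster pictured C1-C4 as the longer of the two, since C1 would also have to take up the incoming hydrogen. It thought that C8-C4 would be somewhat shorter, since the lone pair on N7 was thought to help that cleavage already.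

Then the calculation, beginning with geometry. The methyl bond starts with C1-C4 measuring 1.51 Å at the reactant end of the path, and the optimised saddle point has C1-C4 measuring 2.19 Å at the transition state. On this distance, the forecast of 2.15 Å for C1-C4 was 0.04 Å too short, which counts as a hit. The other carbon-carbon bond shows C8-C4 measuring 1.54 Å at the reactant end of the path and then C8-C4 measuring 1.70 Å at the transition state. The forecast of 2.05 Å for C8-C4 was 0.35 Å too long. The hydrogen sits between its two partners, with N7-H7 measuring 1.36 Å and C1-H7 measuring 1.32 Å.

How far has each bond come at that point? A word on terms: by bond order is meant the Wiberg bond order in the IAO basis, by charge the IAO charge, at B3LYP-D3(BJ)/def2-SVP. For the methyl bond, C1-C4 has made 67% of its change in bond order at the transition state, and for the methylene bond, C8-C4 has made 25% of its change in bond order. In the hydrogen transfer, N7-H7 has made 57% of its change in bond order, while C1-H7 has made 52% of its change in bond order. The two bonds that only change their order stand at a bond order of 2.17 for C4-O2 and a bond order of 1.25 for C8-N7. Over the whole set, the four forming and breaking bonds have made 50% of their change in bond order on average, and the computed path comes with a synchronicity of 0.83 at the transition state. As for where the saddle point lies, the blind forecast that the transition state would be late does not hold: the transition state is central.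

What remains is the height. The convention is this: unless something else is named, an energy here is an electronic energy at ωB97M-V/def2-TZVP on geometries from B3LYP-D3(BJ)/def2-SVP in the gas phase, and a barrier is counted from the minimum at the reactant end of the path. A look across the functionals comes before the reference value: the geometry level itself yields a barrier of 74.5 kcal/mol in electronic energy above the minimum at the reactant end of the path at B3LYP-D3(BJ)/def2-SVP in the gas phase. A second functional on the same structures yields a barrier of 79.2 kcal/mol in electronic energy above the minimum at the reactant end of the path at M06-2X/def2-TZVP//B3LYP-D3(BJ)/def2-SVP in the gas phase. The reference calculation arrives at a barrier of 79.5 kcal/mol in electronic energy above the minimum at the reactant end of the path at ωB97M-V/def2-TZVP//B3LYP-D3(BJ)/def2-SVP in the gas phase. Against that value, the blind forecast of 72.0 kcal/mol for the barrier in electronic energy above the minimum at the reactant end of the path at ωB97M-V/def2-TZVP//B3LYP-D3(BJ)/def2-SVP in the gas phase was 7.5 kcal/mol too low.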